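Let me look at what is drawn. The reactant `COC[C:1]1=[CH:6][CH2:7][N:3]=[N:5][C@H:4]1C` is a six-membered ring. Its atoms run C1, C6, C7, N3, N5, C4. C1 carries the methoxymethyl group. C4 carries a methyl group and one hydrogen, and it is a stereocentre. C7 is a methylene. C1 and C6 share the ring's carbon-carbon double bond. N3 and N5 are joined by a double bond.

What must change? C7-N3 breaks. C4-N5 breaks. The two nitrogens leave as dinitrogen. C7-C6 gains double-bond character, C1-C4 gains double-bond character, N3-N5 rises to a triple bond, and C6-C1 drops to a single bond. Written out with labels, the step is `COC[C:1]1=[CH:6][CH2:7][N:3]=[N:5][C@H:4]1C>>COC/[C:1]([CH:6]=[CH2:7])=[CH:4]\C.[N:3]#[N:5]`.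

Now the fork. Both paths change the same bonds. They differ in the geometry of the alkene at C4. One path gives the Z-alkene `C=C/C(=C/C)COC`. The other gives the E-alkene `C=C/C(=C\C)COC`.

What would one guess from the structures? The forecaster pictured a diene-like transition state with the methyl group on C4 turned one of two ways. It reasoned that the methyl would sit in the inner bay of the diene on the E-alkene path, over the hydrogens on C7. The forecaster reasoned that the methyl would sit at the outer edge on the Z-alkene path, next to the methoxymethyl group. It thought that this flexible neighbour could turn its ether oxygen away. The forecaster expected that the Z-alkene path would have the lower barrier. It guessed a definite size for the gap as well.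

Energies are given in electronic energy at ωB97M-V/def2-TZVP//B3LYP-D3(BJ)/def2-SVP in the gas phase, unless something else is named, and a barrier is counted from the reactant at its lowest located minimum. On the order of the two paths, the blind forecast that the Z-alkene path would have the lower barrier holds: the barrier in electronic energy above the reactant at its lowest located minimum at ωB97M-V/def2-TZVP//B3LYP-D3(BJ)/def2-SVP in the gas phase on the E-alkene path, 16.7 kcal/mol, is higher than that on the Z-alkene path, 11.9 kcal/mol. The blind forecast of 2.5 kcal/mol for the gap by which the Z-alkene path would lie below the other, both barriers taken in electronic energy above the reactant at its lowest located minimum at ωB97M-V/def2-TZVP//B3LYP-D3(BJ)/def2-SVP in the gas phase, came out 2.3 kcal/mol too small.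

I want the gap as a bare number. The barrier in electronic energy above the reactant at its lowest located minimum at ωB97M-V/def2-TZVP//B3LYP-D3(BJ)/def2-SVP in the gas phase of the Z-alkene path lies 4.8 kcal/mol below that of the E-alkene path. The Z-alkene path is favoured over the E-alkene path, of the paths computed.

Next I compare the products. The reaction energy in electronic energy between the separate, relaxed molecules of the two sides at ωB97M-V/def2-TZVP//B3LYP-D3(BJ)/def2-SVP in the gas phase on the E-alkene path, -34.9 kcal/mol, and that on the Z-alkene path, -34.8 kcal/mol, are about the same.

Then one more look at the barriers, from the method behind the geometries. The barrier in electronic energy above the reactant at its lowest located minimum at B3LYP-D3(BJ)/def2-SVP in the gas phase on the Z-alkene path, 8.4 kcal/mol, is lower than that on the E-alkene path, 13.2 kcal/mol.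

I go to the transition states now. For how far each bond has come, the bond orders are of Wiberg's kind, in the IAO basis, at B3LYP-D3(BJ)/def2-SVP. I begin with what the two have in common. The two paths are about the same in the C4-N5 distance and the mean share of their change in bond order that the two breaking bonds have made, all at the transition state.

I take the Z-alkene transition state. It has C7-N3 at 1.83 Å and C4-N5 at 1.84 Å at the Z-alkene transition state. C4-N5 and C7-N3 are about equally far along at the Z-alkene transition state. The same structure has a synchronicity of 0.99 at the Z-alkene transition state.

Now the E-alkene transition state. It has C7-N3 at 1.91 Å and C4-N5 at 1.82 Å at the E-alkene transition state and a synchronicity of 0.94 at the E-alkene transition state.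

The bond to compare across the pair is C7-N3. C7-N3 at the E-alkene transition state, 1.91 Å, is longer than that bond at the Z-alkene transition state, 1.83 Å.

Does the C7-N3 distance at the transition state go along with the barrier?

In this pair the lower barrier in electronic energy above the reactant at its lowest located minimum at ωB97M-V/def2-TZVP//B3LYP-D3(BJ)/def2-SVP in the gas phase goes with the shorter C7-N3 distance at the transition state.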